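The fused carbocycle with its furan ring, its angular methyl group and its tertiary hydroxyl group stays intact on both sides of the step, and the carbon monoxide and the pincer framework remain on the metal throughout. The hydroxy ketone and the ruthenium dihydride complex are the partners, and the drawing sets them out as follows: `C[C@]12CCCC[C@@]1(O)[C:2](=[O:1])C[C@H]2c1ccoc1.[RuH2:6]<-1<-2(<-[P](C(C)C)(CC[NH:5]2CC[P]1(C(C)C)C(C)C)C(C)C)<-[C-]#[O+]>>C[C@]12CCCC[C@@]1(O)[C@@H:2]([O-:1])C[C@H]2c1ccoc1.[RuH+:6]<-1<-2(<-[NH:5](CC[P]2(C(C)C)C(C)C)CC[P]1(C(C)C)C(C)C)<-[C-]#[O+]`. The step is the shift of a hydride from a pincer complex of ruthenium to a carbonyl group, as far as the ion pair. In the starting complex Ru6 holds carbon monoxide and an amine pincer with two diisopropylphosphino arms. The neural network potential OrbMol v2 provided the energies and structures. Besides H6, Ru6 carries a further hydride, which appears on both sides of the drawing. The carbonyl carbon C2 carries O1 and lies in the ring between the carbon bearing the hydroxyl group and a methylene group. The amine nitrogen N5 carries H5 and is bonded to Ru6. By the drawing, C2-H6 forms, and Ru6-H6 breaks. In the drawn end, C2 carries O1 as an alkoxide together with H6, and Ru6 bears a positive charge.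

The drawing leaves several questions open. Are the partners still separate at the start? How far has H6 travelled at the transition state, and what happens meanwhile between H5 and O1? Does H6 part fully from the metal at the end? Where does H5 finish, and do the ions drift apart?

The reactant form comes first. The two molecules lie together as a single complex at the start. No bond lengths are given for the start and the end, as too few were checked. The moving hydrogen then sits between the metal and the carbonyl carbon. At the saddle point C2-H6 measures 1.62 Å, while Ru6-H6 is 1.78 Å in the transition structure. The angle Ru6-H6-C2 measures 145° at the saddle point. Attention turns next to the amine hydrogen and the carbonyl oxygen, which the drawing leaves unconnected. At the transition state O1···H5 measures 2.04 Å, and N5-H5 is 1.03 Å in the transition state. At the saddle point the angle N5-H5-O1 comes to 145°. The remaining contacts complete the picture of this point. O1-C2 is 1.24 Å at the saddle, and Ru6-N5 is 2.18 Å at the saddle. The product form settles the last questions. The drawing leaves it out, but at the end H6 is still held by Ru6 as well. At the end H5 is still on N5 and holds O1, and the two ions lie together as a pair.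

The energies follow. OrbMol v2 was fitted to ωB97M-V/def2-TZVPD; a small network trained at this level on similar steps corrected its electronic energies. Zero-point energy is not part of the electronic energies, and a hydrogen moves in this step. Values are gas-phase electronic energy, counted from the first minimum. The step passes through a saddle point 12.8 kcal/mol above the start. The start is one located arrangement of the partners, in one conformer, which need not be the lowest. The second minimum sits 7.9 kcal/mol above the first. The saddle point stands 4.9 kcal/mol for the reverse step.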